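`C1=C[CH2:7][O:2]CCC1`

What does this cyclic ether do at C7, and how much does the barrier of that step depend on the calculation behind it?

At C7 the reactant carries two hydrogens, H7a and H7b, and beside them sit the ring oxygen O2 and one carbon of the ring's carbon-carbon double bond: `C1=C[CH2:7][O:2]CCC1>>C1=C[C-:7]=[O+:2]CCC1.[H][H]`. A class means here the same pattern of bonds that form, break or change their order, between the same elements; its members are steps of two public data sets, computed anew.

Let us take the reactant atom by atom. It is a seven-membered ring with one oxygen and one carbon-carbon double bond. Going round from O2 on the side away from C7, you meet three methylene groups in a row, then the two carbons of the double bond, and the second of these is joined back to C7. So C7 is a methylene carbon lying between the oxygen and the double bond. O2 is an ether oxygen with two ring carbons as its neighbours, and the ring carries no substituent anywhere.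

Now the changes. C7-H7a breaks and C7-H7b breaks, so both hydrogens leave the same carbon. H7a-H7b forms, and these two atoms depart as a hydrogen molecule. O2-C7 rises to a double bond. At the saddle point C7, H7a and H7b form a three-membered ring, and O2-C7 lies outside that ring. The three methylene groups and the carbon-carbon double bond stand on no list of changing bonds.

The organic product is `[C-:7]1=[O+:2]CCCC=C1`, still a seven-membered ring. What is new in it is the double bond between C7 and O2: C7 now bears no hydrogen and a formal negative charge, and O2 bears a formal positive charge. The other product is `[H][H]`.

Electronic energies in the gas phase, barriers from the minimum at the reactant end of the path; both levels on geometries from B3LYP-D3(BJ)/def2-SVP. -0.3 kcal/mol: by so much this step's barrier moves from B3LYP/def2-SVP, 85.9 kcal/mol, to B3LYP-D3(BJ)/def2-SVP, 85.6 kcal/mol. Of its class 75 steps are computed alike: for them that move has a median of -0.7 kcal/mol, and eight of ten lie between -0.9 kcal/mol and -0.5 kcal/mol: this step lies over the upper end of that span. A next step of this class computed alike: its barrier at B3LYP/def2-SVP plus the class's median, give or take 0.2 kcal/mol, is what to expect at B3LYP-D3(BJ)/def2-SVP: it held in eight of ten or more of these steps. On this step itself 85.9 kcal/mol with the median added gives 85.2 kcal/mol, 0.4 kcal/mol from the 85.6 kcal/mol at B3LYP-D3(BJ)/def2-SVP: outside that allowance; taken as it is, the barrier at B3LYP/def2-SVP misses that at B3LYP-D3(BJ)/def2-SVP by 0.3 kcal/mol; this step is one of the 75 steps counted.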